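Bonds to make and break, by atom label, from this drawing: `CC(=O)c1cc[c:4]([N:5]=[N+:7]=[N-:1])[n:3]c1>>CC(=O)c1cc[c:4]2[n:5][n:7][n:1][n:3]2c1`. The step drawn here, read from left to right, is an azide-tetrazole ring closure. N3-N1 forms, and it is the one new bond; no bond breaks as drawn. On the left, the molecule is a pyridine ring with N3 as its ring nitrogen, bare of any substituent, and C4 as the ring carbon beside it. C4 carries the azide chain through N5; N7 is the middle atom of that chain, with the formal plus charge, and N1 is the end atom, with the formal minus charge. The other ring neighbour of N3 carries a hydrogen, and the next carbon along bears the acetyl group. On the right, the formal charges are gone and the chain has closed onto N3: a five-membered ring of C4, N5, N7, N1 and N3, sharing C4 and N3 with the six-membered ring. C4-N5, drawn single on the left, gains double-bond character. N7-N1, drawn double on the left, sits in the new ring on the right. A barrier is counted from the reactant at its lowest located minimum; the geometries are those optimised in the gas phase, and a solvent model enters by single-point energies on them; the barriers told here are electronic energies, all at B3LYP-D3(BJ)/def2-SVP. From the gas phase to a conductor-like polarizable continuum model of toluene this step's barrier goes from 20.7 kcal/mol to 20.1 kcal/mol, a shift of -0.6 kcal/mol with the change of medium. With 414 steps of this class counted, the same change of medium shifts the barrier by -0.6 kcal/mol in the median, and by -0.9 kcal/mol to -0.2 kcal/mol in eight of ten; this step is one of the counted; it lies within that span. Where a further step of this class comes in, the barrier in the conductor-like model of toluene is estimated as the one in the gas phase less 0.6 kcal/mol, plus or minus 0.4 kcal/mol, the span's greatest distance from the median; the margin takes up the spread of the shift: how near a continuum model comes to a real solvent is another matter; the margin of this class is larger than half of its median shift (0.4 kcal/mol against 0.6 kcal/mol): in eight of ten counted steps the barrier shifts the same way, by -0.9 kcal/mol at one end and -0.2 kcal/mol at the other. For the step at hand, 20.7 kcal/mol less 0.6 kcal/mol gives 20.1 kcal/mol, the very value computed in the conductor-like model of toluene, to the tenth; had nothing been taken off, 0.6 kcal/mol would lie between the two.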